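Here is the step, `C[C:5]#[N+:2][C-:3](C1CC1)[CH:10]=[C:9](C)[CH3:8]>>C/[CH:5]=[N:2]/[C:3](C1CC1)=[CH:10]\[C:9](C)=[CH2:8]`, and you begin with the bonds: H8-C5 has to form and H8-C8 has to break. The step drawn here, read from left to right, is a [1,6] shift of hydrogen from a methyl group, cis to the dipole on the far carbon of the vinyl group, to the nitrile carbon of a C-vinyl nitrile ylide, giving a 2-azatriene.

Where does that hydrogen start? C8 is a methyl carbon on C9, and C9 is joined by a double bond to C10. C10 is attached to C3, which carries the cyclopropyl ring and the formal negative charge. C3 is bonded to N2, the atom with the formal positive charge, and N2 is tied by a triple bond to C5, which bears a methyl group of its own.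

Now follow the drawing to the right-hand side. C8-C9 rises to a double bond, C9-C10 drops to a single bond and C10-C3 rises to a double bond. C5 ends up carrying the former H8 and doubly bonded to N2, and the formal charges are gone.

How high is the barrier to that change? And is there one number for it, or several, depending on which energy you quote and at which level you quote it?

Unless something else is named, barriers are counted from the reactant at its lowest located minimum and given in electronic energy, in the gas phase, at ωB97M-V/def2-TZVP//B3LYP-D3(BJ)/def2-SVP. On that footing the calculation gives this step a 13.8 kcal/mol barrier at ωB97M-V/def2-TZVP//B3LYP-D3(BJ)/def2-SVP in the gas phase, in electronic energy, above the reactant at its lowest located minimum.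

What happens when you leave the bare electronic energy? Zero-point energy is the vibrational energy that a molecule keeps even at absolute zero. With it included, the step shows an 11.4 kcal/mol barrier at ωB97M-V/def2-TZVP//B3LYP-D3(BJ)/def2-SVP in the gas phase, in electronic energy with zero-point energy, above the reactant at its lowest located minimum. Next comes enthalpy, with a 10.6 kcal/mol barrier at ωB97M-V/def2-TZVP//B3LYP-D3(BJ)/def2-SVP in the gas phase, in enthalpy, above the reactant at its lowest located minimum. Free energy is the next stop, and there the step carries a 12.7 kcal/mol barrier at ωB97M-V/def2-TZVP//B3LYP-D3(BJ)/def2-SVP in the gas phase, in free energy (harmonic, 1 atm), above the reactant at its lowest located minimum. What do the low modes do? Their treatment gives a 12.2 kcal/mol barrier at ωB97M-V/def2-TZVP//B3LYP-D3(BJ)/def2-SVP in the gas phase, in free energy (low modes after Grimme, 1 atm), above the reactant at its lowest located minimum. And the standard state? Each of those two free energies has its partner here: a 12.7 kcal/mol barrier at ωB97M-V/def2-TZVP//B3LYP-D3(BJ)/def2-SVP in the gas phase, in free energy (harmonic, 1 M), above the reactant at its lowest located minimum and a 12.2 kcal/mol barrier at ωB97M-V/def2-TZVP//B3LYP-D3(BJ)/def2-SVP in the gas phase, in free energy (low modes after Grimme, 1 M), above the reactant at its lowest located minimum.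

Now hold the geometries still and change the level. One set of structures, the saddle point and the minima on both sides as optimised at B3LYP-D3(BJ)/def2-SVP, gives a barrier in electronic energy above the reactant at its lowest located minimum in the gas phase of 10.5 kcal/mol at B3LYP-D3(BJ)/def2-SVP, 14.0 kcal/mol at M06-2X/6-311+G(d,p), 9.9 kcal/mol at PBE0-D3(BJ)/def2-TZVP, 12.9 kcal/mol at ωB97X-D/6-311+G(d,p) and 13.8 kcal/mol at ωB97M-V/def2-TZVP. Start from the geometry's own level: from B3LYP-D3(BJ)/def2-SVP to M06-2X/6-311+G(d,p)//B3LYP-D3(BJ)/def2-SVP the barrier, counted from the reactant at its lowest located minimum, rises by 3.5 kcal/mol; both barriers are in electronic energy in the gas phase. From the same starting point, from B3LYP-D3(BJ)/def2-SVP to ωB97X-D/6-311+G(d,p)//B3LYP-D3(BJ)/def2-SVP the barrier, counted from the reactant at its lowest located minimum, rises by 2.4 kcal/mol; both barriers are in electronic energy in the gas phase. Once more, from B3LYP-D3(BJ)/def2-SVP to PBE0-D3(BJ)/def2-TZVP//B3LYP-D3(BJ)/def2-SVP the barrier, counted from the reactant at its lowest located minimum, moves by 0.6 kcal/mol: the two values count as about the same; both barriers are in electronic energy in the gas phase.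

Where does the step lead? The path shows a -19.8 kcal/mol reaction energy at B3LYP-D3(BJ)/def2-SVP in the gas phase, in electronic energy, between the minima at the two ends of the path. It also shows a -25.0 kcal/mol reaction energy at ωB97M-V/def2-TZVP//B3LYP-D3(BJ)/def2-SVP in the gas phase, in electronic energy, between the minima at the two ends of the path.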